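`C[SiH:4](C)[CH2:6][C:5](c1ccc(Cl)cc1)=[O:3]`

The silicon atom Si4 carries two methyl groups and a hydrogen atom, and its fourth bond goes to the methylene carbon C6. Next to C6 stands the carbonyl carbon C5, which bears a para-chlorophenyl group and is doubly bonded to the oxygen O3. In the reactant, the chain that links Si4 to O3 runs through C6 and C5. The reaction as drawn is `C[SiH:4](C)[CH2:6][C:5](c1ccc(Cl)cc1)=[O:3]>>C[SiH:4](C)[O:3][C:5](c1ccc(Cl)cc1)=[CH2:6]`. The step drawn here, read from left to right, is a 1,3-shift of a silyl group from carbon to oxygen. On the right-hand side Si4 is bonded to O3, and C6 has become a terminal methylene group doubly bonded to C5. The para-chlorophenyl group stays on C5, and the two methyl groups and the hydrogen atom stay on Si4. Read from the drawing, Si4-O3 forms and Si4-C6 breaks, while C5-O3 drops to a single bond and C6-C5 rises to a double bond. C5 remains bonded to both C6 and O3, so only the bond orders between these atoms differ in the drawing. The drawing leaves open how the energy runs between the two structures and where on the way the transition state lies.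

What follows is electronic energy at B3LYP-D3(BJ)/def2-SVP in the gas phase wherever nothing else is named, with each barrier counted from the minimum at the reactant end of the path. The bond orders are of Wiberg's kind, in the IAO basis. What are the distances from Si4 to O3 and to C6 along the path? On the computed path, 27% into the stretch of the path in which the bonds change, the electronic energy at B3LYP-D3(BJ)/def2-SVP in the gas phase stands at 17.9 kcal/mol above the minimum at the reactant end of the path; Si4-O3 is 2.31 Å long (bond order 0.13), Si4-C6 is 1.97 Å long (0.77). Where does the transition state lie? In the calculation, the transition state lies at 62% of the stretch of the path in which the bonds change. How far have the bond changes come there? Judged by how far the bond changes have come at the transition state, 55% on average (under 40% early, over 60% late), the transition state is central; the per cent of the stretch says where it lies on the way, which is another measure. What do Si4-O3 and Si4-C6 look like at that point? On the computed path, 62% into the stretch of the path in which the bonds change, the electronic energy at B3LYP-D3(BJ)/def2-SVP in the gas phase stands at 30.9 kcal/mol above the minimum at the reactant end of the path; Si4-O3 is 1.96 Å long (bond order 0.43), Si4-C6 is 2.25 Å long (0.40). How high is the barrier? The climb comes out as a 30.9 kcal/mol barrier in electronic energy above the minimum at the reactant end of the path at B3LYP-D3(BJ)/def2-SVP in the gas phase. Beside it stands a 27.4 kcal/mol barrier in electronic energy above the minimum at the reactant end of the path at ωB97M-V/def2-TZVP//B3LYP-D3(BJ)/def2-SVP in the gas phase. Along the path the bonds change in one stage. The next point to look at again concerns Si4-O3 and Si4-C6, now on the product side of the transition state. There, 75% into the stretch of the path in which the bonds change, the electronic energy at B3LYP-D3(BJ)/def2-SVP in the gas phase stands at 27.2 kcal/mol above the minimum at the reactant end of the path; Si4-O3 is 1.87 Å long (bond order 0.57), Si4-C6 is 2.41 Å long (0.20). At 75% of that stretch the path is not yet at its end: the energy there lies 34.4 kcal/mol above the minimum at the product end of the path. The calculation gives a -7.2 kcal/mol reaction energy in electronic energy between the minima at the two ends of the path at B3LYP-D3(BJ)/def2-SVP in the gas phase.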